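At the reactant end of the path two separate molecules face each other. The one is `Br[C:9]#[N+:3][O-:8]`, a linear three-atom unit in which C9 carries a bromine and is triply bonded to N3, and N3 in turn holds the formally negative oxygen O8. The other is `O=C1CC[CH:2]=[C:7]1Br`, a five-membered ring ketone whose carbon-carbon double bond C7-C2 lies next to the carbonyl group; C7 carries a bromine, C2 a hydrogen. The product, `O=C1CC[C@H:2]2[O:8][N:3]=[C:9](Br)[C@@:7]12Br`, is a bicycle in which a new five-membered heterocycle shares the C7-C2 edge with the carbocycle.

Reading reactants against product gives the list of changes. C9-C7 forms and O8-C2 forms. C9-N3 drops to a double bond, and C7-C2 drops to a single bond. The reacting atoms C9, N3, O8, C2 and C7 close a ring of five atoms at the transition state. The orientation is fixed by the product as drawn: the carbon end of the three-atom unit goes to the brominated carbon C7, the oxygen end to C2.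

Three things remain open. Does the path pass through one stage or several? Where on it does the transition state lie? How do the two new bonds stand relative to each other at that point? How high is the barrier?

Two conventions are needed for what comes next: by bond order is meant the Wiberg bond order in the IAO basis, by charge the IAO charge; and unless something else is named, an energy here is an electronic energy at B3LYP-D3(BJ)/def2-SVP in the gas phase, and a barrier is counted from the complex of the two partners.

As to the form of the path, the path has a single stage. The place to look at next is the gap between the two molecules on the way up, at both ends of the three-atom unit. In the calculation, 25% into the stretch of the path in which the bonds change, the electronic energy at B3LYP-D3(BJ)/def2-SVP in the gas phase stands at 12.9 kcal/mol above the complex of the two partners; C9-C7 is 2.38 Å long (bond order 0.15), O8-C2 is 2.31 Å long (0.17).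

The saddle point comes beyond that point: the transition state lies at 35% of the stretch of the path in which the bonds change. By the computed bond orders, judged by how far the bond changes have come, the transition state is early. On the two new bonds, at the transition state, O8-C2 and C9-C7 are about equally far along. Further along, C9-C7 reaches half of its change at 53% of the stretch of the path in which the bonds change, and O8-C2 reaches half of its change at 53% of that stretch.

The height of the saddle point is the remaining question. The optimised structures yield a barrier in electronic energy above the complex of the two partners at B3LYP-D3(BJ)/def2-SVP in the gas phase that comes to 14.0 kcal/mol. A single-point energy on the same geometries yields a barrier in electronic energy above the complex of the two partners at ωB97M-V/def2-TZVP//B3LYP-D3(BJ)/def2-SVP in the gas phase that comes to 17.0 kcal/mol.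

What is left is the product end, where the new heterocycle is to be inspected at the same two contacts. There, 97% into the stretch of the path in which the bonds change, the electronic energy at B3LYP-D3(BJ)/def2-SVP in the gas phase stands at 27.8 kcal/mol below the complex of the two partners; C9-C7 is 1.58 Å long (bond order 0.94), O8-C2 is 1.60 Å long (0.83).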